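Notes to self, starting at the reactant end of the path, with every bond still as drawn on the left: `C[Si](C)(C)O[C:1]1=[CH:7][C:6](=O)[C@H:8]1C#N>>C[Si](C)(C)O/[C:1]([CH:7]=[C:6]=O)=[CH:8]\C#N`.

The step drawn here, read from left to right, is an electrocyclic ring opening of a cyclobutenone to a vinylketene.

The reactant has a four-membered all-carbon ring. Walking round it: C1, then C7, then C6, then C8, and back to C1. C1 and C7 are joined by the ring's double bond. C6 is the ketone carbon, with its oxygen outside the ring. C8 is the one saturated ring carbon, and it is drawn as a stereocentre.

Next, what each reacting atom bears as drawn. C1 carries a trimethylsilyloxy group, attached through oxygen, and has no hydrogen. C7 carries one hydrogen. C6 carries the carbonyl oxygen. C8 carries one hydrogen and a cyano group. The oxygen substituent and the cyano group therefore stand on neighbouring ring atoms, C1 and C8, and the ketone carbon C6 has C8 on one side and C7 on the other.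

Now the bonds. One bond breaks: C6-C8, the ring bond between the ketone carbon and the carbon with the cyano group. Nothing new forms between atoms that were apart. The other three changes are changes of order along the chain that remains. C6-C7 rises to a double bond. C6 then has two double bonds, one to C7 and one to oxygen: that is the ketene end. C1-C8 rises to a double bond. C7-C1 drops to a single bond.

The product, `C[Si](C)(C)O/[C:1]([CH:7]=[C:6]=O)=[CH:8]\C#N`, is an open chain: the ketene end C6, then C7 with its hydrogen, then C1 with the trimethylsilyloxy group, then C8 with its hydrogen and the cyano group. Its stereocentre is gone: C8 is now a vinylic carbon, and the double bond between C1 and C8 is drawn with the cyano group cis to the silyl ether oxygen. The silicon with its three methyl groups, the cyano group and the carbonyl oxygen stay attached where they were on both sides of the arrow.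

At B3LYP-D3(BJ)/def2-SVP in the gas phase: electronic energies, counted from the minimum at the reactant end of the path; a bond's progress is the share made of its change in Wiberg bond order between the path's two ends. This step's barrier is 14.6 kcal/mol and its reaction energy -3.9 kcal/mol. The saddle point has C6-C8 at 2.16 Å (bond order 0.36). At the saddle point the breaking bond has come 60% of its way; its class, 632 steps computed alike, has a median of 59%, with eight of ten from 56% to 63%: this step lies inside that span. These steps split at their median reaction energy, -1.5 kcal/mol: the half with the lower reaction energies has its saddle points at a median of 58%, the other half at 60%: in this class the bonds have come less far at the saddle points of the steps with the lower reaction energies; this step is of the half with the lower reaction energies. Beside two other classes computed alike, from the most downhill on, each with its median reaction energy and the median of how far the bonds have come at its saddle points: 120 steps of the kind a 1,3-dipolar cycloaddition of an azomethine imine to an alkene: -37.5 kcal/mol, 31%; 162 steps of the kind a [3,3]-sigmatropic rearrangement of an allylic cyanate or thiocyanate to an isocyanate or isothiocyanate: -29.8 kcal/mol, 38%; this step's own class, 632 steps: -1.5 kcal/mol, 59%. In this step's class the bonds have come within 4 points of the class's median in eight of ten or more of the steps: so much to allow for on a next step of the class; less far the lower that next step's reaction energy.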